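How high is the barrier for this bicyclic molecule, and which number should I quote as "the barrier"?

Let us start with the drawing, `C[C@@]1(C2CC2)C[C@@H:5]2[C:8](=O)[O:1][C@H:9]1[CH:4]=[CH:2]2>>O=[C:8]=[O:1].C[C@@]1(C2CC2)C[CH:5]=[CH:2][CH:4]=[CH:9]1`. C5 carries the carbonyl carbon C8 and stands next to a methylene group and to the alkene carbon C2. C9 carries the ring oxygen O1 and stands next to the other alkene carbon, C4, and to the quaternary carbon that bears a methyl group and a cyclopropyl group. C8 and O1 are bonded to each other, so a two-atom bridge links C5 and C9.

Now compare the two sides of the arrow. C5-C8 breaks and C9-O1 breaks. O1-C8 rises to a double bond, C5-C2 and C4-C9 each rise to a double bond, and C2-C4 drops to a single bond. As drawn, from left to right, this step is a retro-Diels-Alder loss of carbon dioxide from the bicyclic adduct of a 2-pyrone and an alkene.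

From these structures one would expect a real cost at the saddle point, since two strong single bonds should partly break there. The forecaster reasoned that a well-organised transition state should keep that cost within bounds. The forecaster reasoned that releasing a very stable small molecule and gaining conjugation should make the step strongly exothermic.

A barrier is a height between two points, and one saddle point can be quoted in several kinds of energy, all of them correct. We need one convention to begin with: unless something else is named, barriers are counted from the reactant at its lowest located minimum and given in electronic energy, in the gas phase, at ωB97M-V/def2-TZVP//B3LYP-D3(BJ)/def2-SVP.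

On that footing, this step has a barrier that comes to 39.5 kcal/mol in electronic energy above the reactant at its lowest located minimum at ωB97M-V/def2-TZVP//B3LYP-D3(BJ)/def2-SVP in the gas phase. Concerning that climb, the blind forecast of 30.0 kcal/mol for the barrier in electronic energy above the reactant at its lowest located minimum at ωB97M-V/def2-TZVP//B3LYP-D3(BJ)/def2-SVP in the gas phase proved 9.5 kcal/mol too low.

Now we walk through the other kinds of energy, one at a time. Zero-point energy is the vibrational energy a molecule keeps even in its lowest vibrational state. Include it and the step shows a barrier that comes to 37.0 kcal/mol in electronic energy with zero-point energy above the reactant at its lowest located minimum at ωB97M-V/def2-TZVP//B3LYP-D3(BJ)/def2-SVP in the gas phase. Enthalpy is next, with a barrier that comes to 37.4 kcal/mol in enthalpy above the reactant at its lowest located minimum at ωB97M-V/def2-TZVP//B3LYP-D3(BJ)/def2-SVP in the gas phase. Free energy comes after that, with a barrier that comes to 36.2 kcal/mol in free energy (harmonic, 1 atm) above the reactant at its lowest located minimum at ωB97M-V/def2-TZVP//B3LYP-D3(BJ)/def2-SVP in the gas phase. The treatment of the low modes gives a barrier that comes to 36.5 kcal/mol in free energy (low modes after Grimme, 1 atm) above the reactant at its lowest located minimum at ωB97M-V/def2-TZVP//B3LYP-D3(BJ)/def2-SVP in the gas phase. The standard state is the remaining choice, and it gives a barrier that comes to 36.2 kcal/mol in free energy (harmonic, 1 M) above the reactant at its lowest located minimum at ωB97M-V/def2-TZVP//B3LYP-D3(BJ)/def2-SVP in the gas phase and a barrier that comes to 36.5 kcal/mol in free energy (low modes after Grimme, 1 M) above the reactant at its lowest located minimum at ωB97M-V/def2-TZVP//B3LYP-D3(BJ)/def2-SVP in the gas phase.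

That leaves the question of where the step leads. The path carries a reaction energy of -4.7 kcal/mol in electronic energy between the minima at the two ends of the path at ωB97M-V/def2-TZVP//B3LYP-D3(BJ)/def2-SVP in the gas phase. The geometry method gives a reaction energy of -7.9 kcal/mol in electronic energy between the minima at the two ends of the path at B3LYP-D3(BJ)/def2-SVP in the gas phase. Separation brings a reaction energy of -1.8 kcal/mol in electronic energy between the separate, relaxed molecules of the two sides at ωB97M-V/def2-TZVP//B3LYP-D3(BJ)/def2-SVP in the gas phase. The blind forecast of -28.0 kcal/mol for the reaction energy in electronic energy between the separate, relaxed molecules of the two sides at ωB97M-V/def2-TZVP//B3LYP-D3(BJ)/def2-SVP in the gas phase proved 26.2 kcal/mol too low.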